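The bonds to be made and broken can be read from the reaction as drawn: `CC(=O)[C@@:3]1([O:1][C:2](C)=[O:6])CCCC[CH2:8]1>>C[C:2]([OH:6])=[O:1].CC(=O)[C:3]1=[CH:8]CCCC1`. As drawn, from left to right, this step is an ester pyrolysis (syn elimination of an acid from a carboxylic or carbonic ester).

On the left stands one neutral molecule, `C[C:2](=[O:6])[O:1][C:3]1(C(C)=O)CCCC[CH2:8]1`. It has a cyclohexane ring of six carbons, and one ring carbon, C3, carries two groups: an acetyl group and an acetate ester joined through O1. On the right stand two neutral molecules: `CC(=O)O`, which is acetic acid, and `CC(=O)C1=CCCCC1`, a cyclohexene with an acetyl group on one of its alkene carbons.

One bond is new, H8-O6. H8 starts on C8, a ring methylene bonded directly to C3, and ends on O6, the carbonyl oxygen of the ester. H8-C8 breaks. C3-O1 breaks as well, and this takes the acetate unit off the ring. C8-C3 rises to a double bond, which is the alkene of the cyclohexene. Inside the ester group, O1-C2 rises to a double bond and C2-O6 drops to a single bond. So the two oxygens trade jobs: O1, the oxygen once joined to the ring, becomes the carbonyl oxygen of the acid, and O6 becomes its hydroxyl oxygen.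

Now the groups at these atoms. C3 carries no hydrogen: its four bonds go to O1, to the carbonyl carbon of the acetyl group, to C8 and to the other ring methylene next to it. The acetyl group stays on C3 through the step, and in the product its ketone carbonyl stands directly on the new double bond. C8 has two hydrogens in the reactant, H8 and one other, and keeps that other one in the product, where it is an alkene carbon bonded to the next ring methylene. C2 carries a methyl group on both sides of the arrow. At the saddle point the reacting atoms H8, O6, C2, O1, C3 and C8 form a ring of six atoms, and the ketone carbonyl of the acetyl group on C3 lies s-cis to the forming C8-C3 double bond.

Energies are electronic, at B3LYP-D3(BJ)/def2-SVP in the gas phase, counted from the minimum at the reactant end of the path; how far a bond has come means the share made of its change in Wiberg bond order between the path's two ends. The step has a barrier of 36.6 kcal/mol and a reaction energy of +3.5 kcal/mol. The saddle point has H8-O6 at 1.39 Å (bond order 0.29), H8-C8 at 1.25 Å (bond order 0.53) and C3-O1 at 2.13 Å (bond order 0.26). There the three forming and breaking bonds have come 50% of their way on the mean; in its class, 68 steps computed alike, the median is 53% and eight of ten lie between 50% and 55%: this step lies at the lower edge of that span, within a point of its end. Of these steps the half with a reaction energy of +9.2 kcal/mol or under has its saddle points at a median of 52%, the other half at 54%: 2 points apart, the less uphill half the less far along, but step by step the tie is weak (a correlation of +0.36 between reaction energy and progress; under +0.50): in this class the two halves do not part clearly; this step is of the less uphill half. Its class beside two others computed alike, in the order of their median reaction energies; each gives that median and the median of how far the bonds have come at the saddle points: a diimide reduction of an alkene, 229 steps: -71.4 kcal/mol, 21%; a 1,3-shift of boron from carbon to oxygen in an alpha-boryl ketone, 32 steps: -14.0 kcal/mol, 52%; this step's class, 68 steps: +9.2 kcal/mol, 53%. A next step of this step's class has 3 points to allow for around the class's median: eight of ten or more of its steps keep within that.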